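Notes to self on one cycloaddition, starting from the drawings. The ketene `[O:2]=[C:10]=[CH:6][C:1](=[O:8])Br` carries bromine on C1, the acyl carbon, whose oxygen is O8; C6 links C1 to the ketene carbon C10, which bears O2. The aldehyde `[O:4]=[CH:9]C(F)(F)F` has the trifluoromethyl group directly on C9, next to O4. Two bonds form, O8-C9 and C10-O4, and the product `O=C1C=C(Br)O[C@H](C(F)(F)F)O1` is a six-membered ring with two ring oxygens.

From the structures one would expect an easy step. The forecaster reasoned that the ketene carbon is hungry for electrons and that the acyl oxygen is already lined up to close the ring. It reasoned that the trifluoromethyl group should make C9 very electrophilic, and that bromine should weaken O8 as a nucleophile only slightly. The forecaster assumed that the ketene pays hardly anything to reach the reacting shape. For the reaction energy, the forecaster argued that two pi bonds would be traded for two strong single bonds. It thought that the ring could reopen on heating, so the release should stay moderate.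

Convention before any energy: barriers are counted from the separated molecules; unless something else is named they are given in electronic energy, in the gas phase, at ωB97M-V/def2-TZVP//B3LYP-D3(BJ)/def2-SVP. For the saddle point I get a barrier in electronic energy above the separated molecules at ωB97M-V/def2-TZVP//B3LYP-D3(BJ)/def2-SVP in the gas phase that comes to 6.8 kcal/mol. On that barrier, the blind forecast of 12.0 kcal/mol for the barrier in electronic energy above the separated molecules at ωB97M-V/def2-TZVP//B3LYP-D3(BJ)/def2-SVP in the gas phase was 5.2 kcal/mol too high. The blind forecast of -22.0 kcal/mol for the reaction energy in electronic energy between the separate, relaxed molecules of the two sides at ωB97M-V/def2-TZVP//B3LYP-D3(BJ)/def2-SVP in the gas phase was 0.5 kcal/mol too high, which counts as a hit.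

Now the kinds of energy. With vibrations added, going from electronic energy to electronic energy with zero-point energy at B3LYP-D3(BJ)/def2-SVP in the gas phase raises the barrier, counted from the separated molecules, by 2.0 kcal/mol. Next, going from electronic energy to enthalpy at B3LYP-D3(BJ)/def2-SVP in the gas phase raises the barrier, counted from the separated molecules, by 1.1 kcal/mol. The harmonic free energy means a barrier in free energy (harmonic, 1 atm) above the separated molecules at ωB97M-V/def2-TZVP//B3LYP-D3(BJ)/def2-SVP in the gas phase that comes to 22.6 kcal/mol. The Grimme treatment lets each vibration's entropy sit between that of a harmonic oscillator and that of a free rotor, closer to the rotor the softer the vibration, while zero-point energy and enthalpy stay harmonic. With it the calculation has a barrier in free energy (low modes after Grimme, 1 atm) above the separated molecules at ωB97M-V/def2-TZVP//B3LYP-D3(BJ)/def2-SVP in the gas phase that comes to 23.2 kcal/mol. Changing the standard state leaves a barrier in free energy (low modes after Grimme, 1 M) above the separated molecules at ωB97M-V/def2-TZVP//B3LYP-D3(BJ)/def2-SVP in the gas phase that comes to 21.3 kcal/mol.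

Then the same geometries at other levels: the barrier in electronic energy above the separated molecules in the gas phase, always with the saddle point and the minima on both sides as optimised at B3LYP-D3(BJ)/def2-SVP, comes to 1.1 kcal/mol at B3LYP-D3(BJ)/def2-SVP, -0.2 kcal/mol at PBE0-D3(BJ)/def2-SVP, 4.0 kcal/mol at ωB97X-D/def2-SVP, 9.6 kcal/mol at ωB97X-D/def2-TZVP and 6.8 kcal/mol at ωB97M-V/def2-TZVP. As shifts, set against B3LYP-D3(BJ)/def2-SVP, PBE0-D3(BJ)/def2-SVP//B3LYP-D3(BJ)/def2-SVP lowers the barrier, counted from the separated molecules, by 1.3 kcal/mol, both in electronic energy in the gas phase. Likewise, set against B3LYP-D3(BJ)/def2-SVP, ωB97X-D/def2-SVP//B3LYP-D3(BJ)/def2-SVP raises the barrier, counted from the separated molecules, by 2.9 kcal/mol, both in electronic energy in the gas phase. With the other basis, set against B3LYP-D3(BJ)/def2-SVP, ωB97X-D/def2-TZVP//B3LYP-D3(BJ)/def2-SVP raises the barrier, counted from the separated molecules, by 8.6 kcal/mol, both in electronic energy in the gas phase.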